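Student: For `[H]/N=C(\N)c1cccc(O[C@H](C(=O)N(C[CH:2]=[CH2:3])c2c(Cl)cc(-n3cccc3)c(Cl)[c:8]2)c2ccccc2)c1>>[H]/N=C(\N)c1cccc(O[C@H](C(=O)N2C[CH:2][CH2:3][c:8]3c(Cl)c(-n4cccc4)cc(Cl)c32)c2ccccc2)c1`, which bonds change, and how high does the barrier lie?

Tutor: Take the bonds one at a time. C3-C8 has to form, and no bond has to break. C3-C2 becomes a single bond: it is drawn double in the reactant and single in the product. The drawing shows a closure of a six-membered ring by an aryl radical on an allyl group.

Now look at the reacting atoms. C8 is the ring carbon that carries the unpaired electron in the reactant. One of its ring neighbours bears the amide nitrogen, and the other bears a chlorine. C3 is the methylene end of the allyl group, and C2 is its inner carbon, joined through a further methylene to that same nitrogen. In the product C2 carries the unpaired electron and belongs to the new ring.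

Three things are open. How close are C3 and C8 at the saddle? How long is C3-C2 there? What is the barrier, and where does the step end?

The allyl double bond shows C3-C2 of length 1.32 Å at the reactant end of the path. The computation returns C3-C8 of length 2.37 Å in the transition structure, beside a C3-C2 length of 1.34 Å in the transition structure. The closed ring carries a C3-C8 distance of 1.51 Å at the path's end, next to C3-C2 measuring 1.49 Å at the product end of the path.

Now the energies: the scale is gas-phase electronic energy, from the reactant-side minimum. Behind both geometries and energies stands OrbMol v2, a neural network potential. This step has a barrier that comes to 1.7 kcal/mol. It closes with a reaction energy that comes to -41.1 kcal/mol between the two end minima. A single initial conformer underlies the barrier. The potential imitates ωB97M-V in def2-TZVPD.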